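The exam question asks how the step below runs from the reactant end of its path to the product end, and what the calculation gives for its barrier and its reaction energy. The step as drawn is `F[C:1][Cl:7].COc1ccccc1[SiH3:3]>>COc1ccccc1[SiH2:3][C@H:1](F)[Cl:7]`. On the left stand two partners. One partner is the carbene `F[C:1][Cl:7]`, whose carbon C1 carries two substituents, a fluorine atom and Cl7, and no hydrogen. The other partner is the silane `COc1ccccc1[SiH3:3]`, whose silicon Si3 carries an aryl group and three hydrogens, one of them named H3. That aryl group is a benzene ring with a methoxy group on the carbon next to the one that bears silicon. On the right stands a single molecule, `COc1ccccc1[SiH2:3][C@H:1](F)[Cl:7]`. In it C1 carries fluorine, Cl7, the former H3 and Si3, four different substituents, and the drawing gives that centre one configuration. Si3 keeps the aryl group and its two other hydrogens, so Si3 exchanges H3 for C1. As drawn, from left to right, this step is an insertion of a singlet carbene into the Si-H bond of a hydrosilane. Read from the drawing, C1-Si3 and C1-H3 are the two bonds that form, and Si3-H3 is the one bond that breaks. These three bonds join three atoms, C1, Si3 and H3, so these are the atoms to follow along the path.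

To put numbers on this path, what follows is electronic energy at B3LYP-D3(BJ)/def2-SVP in the gas phase, with each barrier counted from the complex of the two partners, wherever nothing else is named. The bond orders are of Wiberg's kind, in the IAO basis and the charges are IAO charges. Along the path the bonds change in one stage. The distances among C1, Si3 and H3 come next: once 2% of the stretch of the path in which the bonds change lies behind, the electronic energy at B3LYP-D3(BJ)/def2-SVP in the gas phase has come to 4.0 kcal/mol above the complex of the two partners; C1-Si3 measures 2.84 Å (bond order 0.09), C1-H3 measures 2.37 Å (0.04), Si3-H3 measures 1.49 Å (0.90).

Where on this stretch does the transition state lie? The transition state lies at 62% of the stretch of the path in which the bonds change. How far have the bond changes come at that point? Judged by how far the bond changes have come at the transition state, 39% on average (under 40% early, over 60% late), the transition state is early; the per cent of the stretch says where it lies on the way, which is another measure. How high is the barrier at the transition state? The saddle point stands at a barrier that comes to 9.1 kcal/mol in electronic energy above the complex of the two partners at B3LYP-D3(BJ)/def2-SVP in the gas phase. Beside that value stands a barrier that comes to 8.9 kcal/mol in electronic energy above the complex of the two partners at ωB97M-V/def2-TZVP//B3LYP-D3(BJ)/def2-SVP in the gas phase.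

How do the bonds among C1, Si3 and H3 stand at a point past the transition state? Once 76% of the stretch of the path in which the bonds change lies behind, the electronic energy at B3LYP-D3(BJ)/def2-SVP in the gas phase has come to 4.4 kcal/mol above the complex of the two partners; C1-Si3 measures 2.07 Å (bond order 0.57), C1-H3 measures 1.41 Å (0.64), Si3-H3 measures 1.69 Å (0.31).

The path goes on beyond the point at 76% of that stretch: the energy there is still 71.3 kcal/mol above the minimum at the product end of the path. For the step as drawn, the calculation gives a reaction energy that comes to -66.9 kcal/mol in electronic energy between the minima at the two ends of the path at B3LYP-D3(BJ)/def2-SVP in the gas phase.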